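Look first at what sits on the reacting atoms in `C/[N+:7]([O-:1])=[CH:6]/c1ccc(F)cc1.C[C:9]#[C:2]Br>>C[N:7]1[O:1][C:2](Br)=[C:9](C)[C@H:6]1c1ccc(F)cc1`. C6 carries a hydrogen and a fluorophenyl group, and it is double-bonded to N7, which carries a methyl group and the formal positive charge. O1 bears the formal negative charge. On the triple bond, C2 carries bromine and C9 carries a methyl group. What has to happen? C6-C9 forms and O1-C2 forms. The product holds a five-membered ring with N7 and O1 side by side. The step drawn here, read from left to right, is a 1,3-dipolar cycloaddition of a nitrone to an alkyne.

What would a forecaster expect from these structures alone? The forecaster reasoned that the conjugation of the fluorophenyl group would be partly given up as C6 pyramidalised, and that this would raise the barrier. It reasoned that the bromine lone pairs should repel the incoming O1. The methyl group on C9 should add a cost as it approached C6. The forecaster judged an internal alkyne to be a slower partner than a terminal one. The forecaster concluded that the barrier should lie somewhat above that of a parent nitrone with a simple alkyne. For the overall energy, the forecaster expected the two new sigma bonds to release energy at the expense of pi bonds. It reasoned that the lost aryl conjugation at C6 and the weak oxygen-nitrogen bond left in the ring should offset some of that release.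

So how high is the barrier? First the convention: unless something else is named, barriers are counted from the separated molecules and given in electronic energy, in the gas phase, at ωB97M-V/def2-TZVP//B3LYP-D3(BJ)/def2-SVP. The calculation finds a 16.2 kcal/mol barrier above the separated molecules, in electronic energy at ωB97M-V/def2-TZVP//B3LYP-D3(BJ)/def2-SVP in the gas phase. The blind forecast of 20.0 kcal/mol for the barrier in electronic energy above the separated molecules at ωB97M-V/def2-TZVP//B3LYP-D3(BJ)/def2-SVP in the gas phase lies 3.8 kcal/mol over the calculated value.

Now go through the kinds of energy. Zero-point energy is the vibrational energy that a molecule keeps even at absolute zero. With that term you get a 17.1 kcal/mol barrier above the separated molecules, in electronic energy with zero-point energy at ωB97M-V/def2-TZVP//B3LYP-D3(BJ)/def2-SVP in the gas phase. Enthalpy comes next, with a 16.7 kcal/mol barrier above the separated molecules, in enthalpy at ωB97M-V/def2-TZVP//B3LYP-D3(BJ)/def2-SVP in the gas phase. Free energy brings a 29.0 kcal/mol barrier above the separated molecules, in free energy (harmonic, 1 atm) at ωB97M-V/def2-TZVP//B3LYP-D3(BJ)/def2-SVP in the gas phase. Grimme's treatment of the low modes gives a 29.8 kcal/mol barrier above the separated molecules, in free energy (low modes after Grimme, 1 atm) at ωB97M-V/def2-TZVP//B3LYP-D3(BJ)/def2-SVP in the gas phase. The other standard state gives a 27.1 kcal/mol barrier above the separated molecules, in free energy (harmonic, 1 M) at ωB97M-V/def2-TZVP//B3LYP-D3(BJ)/def2-SVP in the gas phase. Both choices at once give a 27.9 kcal/mol barrier above the separated molecules, in free energy (low modes after Grimme, 1 M) at ωB97M-V/def2-TZVP//B3LYP-D3(BJ)/def2-SVP in the gas phase.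

Where does the count start? The partners can also meet first, and from their complex the calculation has a 21.2 kcal/mol barrier above the complex of the two partners, in electronic energy at ωB97M-V/def2-TZVP//B3LYP-D3(BJ)/def2-SVP in the gas phase. Enthalpy from that zero gives a 20.3 kcal/mol barrier above the complex of the two partners, in enthalpy at ωB97M-V/def2-TZVP//B3LYP-D3(BJ)/def2-SVP in the gas phase. Free energy from that zero gives a 23.7 kcal/mol barrier above the complex of the two partners, in free energy (harmonic, 1 atm) at ωB97M-V/def2-TZVP//B3LYP-D3(BJ)/def2-SVP in the gas phase.

And where does the step lead? The path has a reaction energy of -44.7 kcal/mol between the minima at the two ends of the path, in electronic energy at ωB97M-V/def2-TZVP//B3LYP-D3(BJ)/def2-SVP in the gas phase. The geometry level has a reaction energy of -38.8 kcal/mol between the minima at the two ends of the path, in electronic energy at B3LYP-D3(BJ)/def2-SVP in the gas phase. The step shows a reaction energy of -49.7 kcal/mol between the separate, relaxed molecules of the two sides, in electronic energy at ωB97M-V/def2-TZVP//B3LYP-D3(BJ)/def2-SVP in the gas phase. The blind forecast of -33.0 kcal/mol for the reaction energy in electronic energy between the separate, relaxed molecules of the two sides at ωB97M-V/def2-TZVP//B3LYP-D3(BJ)/def2-SVP in the gas phase lies 16.7 kcal/mol over the calculated value.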